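`C[B:2](C)[CH2:4][C:1](C)=[O:8]`

What changes in this shift of boron from carbon to oxygen when the methyl group on C1 becomes a dimethoxymethyl group?

Let us start with what the drawings show. Here is the methyl member as drawn: `C[B:2](C)[CH2:4][C:1](C)=[O:8]>>C[B:2](C)[O:8][C:1](C)=[CH2:4]`. Boron B2 carries two methyl groups and sits on the methylene carbon C4. C4 is joined to the carbonyl carbon C1, and C1 carries O8 and the methyl group. The other member is `COC(OC)[C:1](=[O:8])[CH2:4][B:2](C)C`, with the same reacting atoms and a dimethoxymethyl group on C1. The change stands directly on C1, a reacting atom bonded to both C4 and O8. Across the step, B2-O8 forms and B2-C4 breaks; C4-C1 rises to a double bond and C1-O8 drops to a single bond.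

What would one expect from the structures alone? The forecaster reasoned that the two oxygen atoms of the dimethoxymethyl group would draw electron density away from O8. That should make O8 a poorer partner for boron. The methyl group was thought to leave O8 at its most basic. The forecaster judged that the contact between O8 and B2 would dominate the barrier. It expected the methyl member to have the lower barrier and guessed a definite gap between the two.

Now we need energies, and unless something else is named, an energy here is an electronic energy at ωB97M-V/def2-TZVP on geometries from B3LYP-D3(BJ)/def2-SVP in the gas phase, and a barrier is counted from the minimum at the reactant end of the path. The blind forecast that the methyl member would have the lower barrier holds: the barrier in electronic energy above the minimum at the reactant end of the path at ωB97M-V/def2-TZVP//B3LYP-D3(BJ)/def2-SVP in the gas phase for the dimethoxymethyl member, 9.5 kcal/mol, is higher than that for the methyl member, 7.7 kcal/mol. Turning to the size of the gap, the blind forecast of 2.0 kcal/mol for the gap by which the methyl member would lie below the other, both barriers taken in electronic energy above the minimum at the reactant end of the path at ωB97M-V/def2-TZVP//B3LYP-D3(BJ)/def2-SVP in the gas phase, came out 0.2 kcal/mol too large, which counts as a hit. Going from the methyl member to the dimethoxymethyl member, the barrier in electronic energy above the minimum at the reactant end of the path at ωB97M-V/def2-TZVP//B3LYP-D3(BJ)/def2-SVP in the gas phase of the dimethoxymethyl member lies 1.8 kcal/mol above that of the methyl member.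

Next, look at each transition state. The bonds to ask about are B2-O8 and then B2-C4. For this comparison, by bond order is meant the Wiberg bond order in the IAO basis, at B3LYP-D3(BJ)/def2-SVP. The two members are about the same in the mean share of their change in bond order that the two forming and breaking bonds have made, the share of its change in bond order that B2-O8 has made, the share of its change in bond order that B2-C4 has made and the synchronicity, all at the transition state. Inside a single transition state, B2-O8 is further along than B2-C4 at the transition state of the dimethoxymethyl member. As for the place of the saddle point on the path, the transition state is central in both members.

Then see where the step ends, at the boron-oxygen product of each member. Here the reaction energy in electronic energy between the minima at the two ends of the path at ωB97M-V/def2-TZVP//B3LYP-D3(BJ)/def2-SVP in the gas phase for the methyl member, -17.9 kcal/mol, is higher than that for the dimethoxymethyl member, -20.0 kcal/mol.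

You can set one further pair of barriers beside those we began with. The methyl member shows an 8.9 kcal/mol barrier in electronic energy above the minimum at the reactant end of the path at B3LYP-D3(BJ)/def2-SVP in the gas phase for the methyl member. The dimethoxymethyl member shows an 11.2 kcal/mol barrier in electronic energy above the minimum at the reactant end of the path at B3LYP-D3(BJ)/def2-SVP in the gas phase for the dimethoxymethyl member.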